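Take the bonds that have to be made and broken in `Fc1cccc([C@@H:7]2[CH:4]=[CH:6][S:1]2)c1>>Fc1cccc(/[CH:7]=[CH:4]/[CH:6]=[S:1])c1`. S1-C7 breaks. S1-C6 rises to a double bond, C4-C7 rises to a double bond, and C6-C4 drops to a single bond. Can you see this in the drawing? The reactant holds a four-membered ring of one sulfur and three carbons, and the product is an open chain that ends in a carbon-sulfur double bond. The aryl group stands on C7. The step drawn here, read from left to right, is a four-electron ring opening of a 2H-thiete.

So what do you want to know about this step? How high is its saddle point? When somebody quotes "the barrier", which number do they mean, given that one saddle point can carry several? And where does the count begin?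

Let us fix the convention. For a start, here the level is ωB97M-V/def2-TZVP//B3LYP-D3(BJ)/def2-SVP in the gas phase, energies are told in electronic energy and a barrier is measured from the reactant at its lowest located minimum, save where something else is named. On that footing the calculation finds a barrier that comes to 22.8 kcal/mol in electronic energy above the reactant at its lowest located minimum at ωB97M-V/def2-TZVP//B3LYP-D3(BJ)/def2-SVP in the gas phase.

Now go through the kinds of energy, beginning from this bare electronic energy. What happens with zero-point energy? The step then shows a barrier that comes to 21.9 kcal/mol in electronic energy with zero-point energy above the reactant at its lowest located minimum at ωB97M-V/def2-TZVP//B3LYP-D3(BJ)/def2-SVP in the gas phase. Put as a shift, the barrier, counted from the reactant at its lowest located minimum, moves by 0.9 kcal/mol when electronic energy with zero-point energy takes the place of electronic energy at B3LYP-D3(BJ)/def2-SVP in the gas phase: the two values count as about the same.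

Next comes enthalpy. The enthalpy of activation is the difference in enthalpy between the saddle point and the reactant. Here the step has a barrier that comes to 21.7 kcal/mol in enthalpy above the reactant at its lowest located minimum at ωB97M-V/def2-TZVP//B3LYP-D3(BJ)/def2-SVP in the gas phase.

And free energy, with every mode harmonic? The calculation arrives at a barrier that comes to 22.2 kcal/mol in free energy (harmonic, 1 atm) above the reactant at its lowest located minimum at ωB97M-V/def2-TZVP//B3LYP-D3(BJ)/def2-SVP in the gas phase. Put as a shift, the barrier, counted from the reactant at its lowest located minimum, moves by 0.6 kcal/mol when free energy (harmonic, 1 atm) takes the place of electronic energy at B3LYP-D3(BJ)/def2-SVP in the gas phase: the two values count as about the same. What about the standard state? The other choice brings a barrier that comes to 22.2 kcal/mol in free energy (harmonic, 1 M) above the reactant at its lowest located minimum at ωB97M-V/def2-TZVP//B3LYP-D3(BJ)/def2-SVP in the gas phase. Treat the low modes after Grimme, and the saddle point stands at a barrier that comes to 22.0 kcal/mol in free energy (low modes after Grimme, 1 atm) above the reactant at its lowest located minimum at ωB97M-V/def2-TZVP//B3LYP-D3(BJ)/def2-SVP in the gas phase. Switch the standard state once more, and you reach a barrier that comes to 22.0 kcal/mol in free energy (low modes after Grimme, 1 M) above the reactant at its lowest located minimum at ωB97M-V/def2-TZVP//B3LYP-D3(BJ)/def2-SVP in the gas phase.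

Where, then, does the count start? One molecule reacts here, so you have no partners to separate. Up to now the zero has been the reactant at its lowest located minimum. The minimum at the reactant end of the path is a starting point of its own. Counted from there, the computed path has a barrier that comes to 22.8 kcal/mol in electronic energy above the minimum at the reactant end of the path at ωB97M-V/def2-TZVP//B3LYP-D3(BJ)/def2-SVP in the gas phase.

And where does the step lead? The step has a reaction energy that comes to -4.6 kcal/mol in electronic energy between the minima at the two ends of the path at ωB97M-V/def2-TZVP//B3LYP-D3(BJ)/def2-SVP in the gas phase. The same path has a reaction energy that comes to -12.7 kcal/mol in electronic energy between the minima at the two ends of the path at B3LYP-D3(BJ)/def2-SVP in the gas phase.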